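`c1coc([C:8](c2ncco2)=[CH:1][CH2:3][N:6]=[N+:5]=[N-:4])n1`

Two oxazole rings sit on C8, each joined to it through the ring carbon that lies between oxygen and nitrogen. C8 carries a double bond to C1, C1 is joined to the methylene carbon C3, and C3 bears the azide group. N6 stands on C3, N5 is the middle nitrogen, and N4 is the free end.

The step as drawn is `c1coc([C:8](c2ncco2)=[CH:1][CH2:3][N:6]=[N+:5]=[N-:4])n1>>c1coc([C:8](c2ncco2)([N:4]=[N+:5]=[N-:6])[CH:1]=[CH2:3])n1`.

Reading across the arrow, N4-C8 forms and N6-C3 breaks. C3-C1 rises to a double bond, and C1-C8 drops to a single bond. C8 goes from three neighbours to four, with the azide group now on it, and C1 and C3 end as a vinyl group. As drawn, from left to right, this step is a [3,3]-sigmatropic shift of an allylic azide (Winstein rearrangement).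

How high is the saddle point of this shift, and is that height a single number? A start needs a convention. Energies are given in electronic energy at ωB97M-V/def2-TZVP//B3LYP-D3(BJ)/def2-SVP in the gas phase, unless something else is named, and a barrier is counted from the reactant at its lowest located minimum. On that convention, the path over the saddle point has a 32.0 kcal/mol barrier in electronic energy above the reactant at its lowest located minimum at ωB97M-V/def2-TZVP//B3LYP-D3(BJ)/def2-SVP in the gas phase.

Does the number stay put once the vibrations enter? Zero-point energy is the next kind to consider, and with it the step has a 30.1 kcal/mol barrier in electronic energy with zero-point energy above the reactant at its lowest located minimum at ωB97M-V/def2-TZVP//B3LYP-D3(BJ)/def2-SVP in the gas phase. Enthalpy comes next, with a 29.9 kcal/mol barrier in enthalpy above the reactant at its lowest located minimum at ωB97M-V/def2-TZVP//B3LYP-D3(BJ)/def2-SVP in the gas phase. Free energy with every mode harmonic brings a 31.3 kcal/mol barrier in free energy (harmonic, 1 atm) above the reactant at its lowest located minimum at ωB97M-V/def2-TZVP//B3LYP-D3(BJ)/def2-SVP in the gas phase.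

What becomes of the soft vibrations? The treatment of low modes after Grimme places each vibration's entropy between that of a harmonic oscillator and that of a free rotor, closer to the rotor the softer the vibration is, while zero-point energy and enthalpy stay harmonic. With this treatment the step has a 30.7 kcal/mol barrier in free energy (low modes after Grimme, 1 atm) above the reactant at its lowest located minimum at ωB97M-V/def2-TZVP//B3LYP-D3(BJ)/def2-SVP in the gas phase.

What does the standard state do? The harmonic treatment now gives a 31.3 kcal/mol barrier in free energy (harmonic, 1 M) above the reactant at its lowest located minimum at ωB97M-V/def2-TZVP//B3LYP-D3(BJ)/def2-SVP in the gas phase. The treatment after Grimme gives a 30.7 kcal/mol barrier in free energy (low modes after Grimme, 1 M) above the reactant at its lowest located minimum at ωB97M-V/def2-TZVP//B3LYP-D3(BJ)/def2-SVP in the gas phase.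

And if the geometries stay as they are and only the level of the energy is exchanged? Back in electronic energy, the barrier in electronic energy above the reactant at its lowest located minimum in the gas phase, always with the saddle point and the minima on both sides as optimised at B3LYP-D3(BJ)/def2-SVP, comes to 27.2 kcal/mol at B3LYP-D3(BJ)/def2-SVP, 30.0 kcal/mol at PBE0-D3(BJ)/def2-TZVP, 33.3 kcal/mol at ωB97X-D/6-311+G(d,p) and 32.0 kcal/mol at ωB97M-V/def2-TZVP.

How far does each of these stand from the level that made the geometries? Set against B3LYP-D3(BJ)/def2-SVP, PBE0-D3(BJ)/def2-TZVP//B3LYP-D3(BJ)/def2-SVP raises the barrier, counted from the reactant at its lowest located minimum, by 2.8 kcal/mol, both in electronic energy in the gas phase. Likewise, set against B3LYP-D3(BJ)/def2-SVP, ωB97X-D/6-311+G(d,p)//B3LYP-D3(BJ)/def2-SVP raises the barrier, counted from the reactant at its lowest located minimum, by 6.1 kcal/mol, both in electronic energy in the gas phase.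

Where does the step lead, once C8 holds the azide group and the vinyl group stands free?

The path ends with a reaction energy in electronic energy between the minima at the two ends of the path at ωB97M-V/def2-TZVP//B3LYP-D3(BJ)/def2-SVP in the gas phase that comes to 6.9 kcal/mol.

The calculation also has a reaction energy in electronic energy between the minima at the two ends of the path at B3LYP-D3(BJ)/def2-SVP in the gas phase that comes to 11.5 kcal/mol.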